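The reaction as drawn: `C[C@H:9]([CH3:8])[S@:3](c1ccc(OC(F)(F)F)cc1)=[O:5]>>C[CH:9]=[CH2:8].FC(F)(F)Oc1ccc([S:3][OH:5])cc1`. Sulfur S3 carries three groups: the oxygen O5, a benzene ring, and the secondary carbon C9. The ring has a trifluoromethoxy group para to sulfur. C9 carries one hydrogen, a methyl group and the carbon C8. C8 is a second methyl group, and one of its three hydrogens is named H8. The two methyl groups on C9 are drawn alike, which gives an isopropyl group on sulfur, and the labels pick out C8 as the one that loses a hydrogen. The starting material is `CC(C)[S@@](=O)c1ccc(OC(F)(F)F)cc1`, an aryl isopropyl sulfoxide.

The step drawn here, read from left to right, is a sulfoxide syn elimination.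

One molecule splits into two. Two drawn single bonds break: H8-C8, which takes H8 off carbon, and C9-S3, which takes the isopropyl carbon skeleton off sulfur. One new bond forms, H8-O5, and it joins that same hydrogen to the oxygen on sulfur. C8-C9 rises to a double bond, and S3-O5 drops to a single bond. The carbon fragment is propene, `[CH2:8]=[CH:9]C`, with its new double bond between C8 and C9. The sulfur fragment is the sulfenic acid `[OH:5][S:3]c1ccc(OC(F)(F)F)cc1`, in which S3 now bears the benzene ring and O5, and O5 bears the former H8.

In this class one molecule passes through the saddle point; level, geometries and harmonic frequencies: B3LYP-D3(BJ)/def2-SVP, gas phase; both barriers count from the reactant at its lowest located minimum. The energy that vibrations keep at absolute zero, the zero-point energy, differs between starting point and saddle point: that difference is added to the electronic barrier. For this step the calculation gives 22.3 kcal/mol in electronic energy and 18.5 kcal/mol with zero-point energy: its correction is -3.8 kcal/mol. 71 of this class's steps give a median correction of -4.0 kcal/mol; their middle four fifths span -4.2 kcal/mol to -3.6 kcal/mol; the step told here lies inside that range. On a further step of the class take 4.0 kcal/mol off the electronic barrier and keep a margin of 0.4 kcal/mol: that held in at least four of five counted steps. On this step the rule predicts 18.3 kcal/mol, the calculation finds 18.5 kcal/mol, 0.2 kcal/mol away, inside the margin. On the same geometries the more reliable ωB97M-V/def2-TZVP gives this step an electronic barrier of 34.9 kcal/mol.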